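Two bonds have to break in `C[C@:5]12C[C@@H]([N+](=O)[O-])[C@H:6]([N:8]=[N:7]1)[N:2]=[N:3]2>>C[C:5]1=[N:7][N:8]=[CH:6][C@H]([N+](=O)[O-])C1.[N:2]#[N:3]`: C5-N3 and N2-C6, and no new bond forms. As drawn, from left to right, this step is a retro-Diels-Alder loss of dinitrogen from the bicyclic adduct of an azine and an alkene. Three bridges join C5 and C6 in the reactant: N3 and N2, N7 and N8, and a two-carbon bridge. The nitro group stands on the bridge carbon next to C6, the methyl group on C5. Across the step C5-N7 rises to a double bond, C6-N8 rises to a double bond, N2-N3 rises to a triple bond and N8-N7 drops to a single bond. N2 and N3 leave as dinitrogen. What stays behind is a ring of six atoms that still carries the methyl and nitro groups.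

How high is the saddle point on the way there? How much does that height depend on the kind of energy quoted? And from which minimum does the count start?

A convention comes in here: barriers are counted from the reactant at its lowest located minimum; unless something else is named they are given in electronic energy, in the gas phase, at ωB97M-V/def2-TZVP//B3LYP-D3(BJ)/def2-SVP. The calculation places at the saddle point a barrier in electronic energy above the reactant at its lowest located minimum at ωB97M-V/def2-TZVP//B3LYP-D3(BJ)/def2-SVP in the gas phase that comes to 11.4 kcal/mol.

Now the kinds of energy, starting from this bare electronic value. Zero-point energy is the vibrational energy that a molecule keeps even in its lowest vibrational state. With this term included, the saddle point has a barrier in electronic energy with zero-point energy above the reactant at its lowest located minimum at ωB97M-V/def2-TZVP//B3LYP-D3(BJ)/def2-SVP in the gas phase that comes to 9.6 kcal/mol. Going from electronic energy to electronic energy with zero-point energy at B3LYP-D3(BJ)/def2-SVP in the gas phase lowers the barrier, counted from the reactant at its lowest located minimum, by 1.8 kcal/mol. For the enthalpy, the calculation reaches a barrier in enthalpy above the reactant at its lowest located minimum at ωB97M-V/def2-TZVP//B3LYP-D3(BJ)/def2-SVP in the gas phase that comes to 9.9 kcal/mol. Going from electronic energy to enthalpy at B3LYP-D3(BJ)/def2-SVP in the gas phase lowers the barrier, counted from the reactant at its lowest located minimum, by 1.5 kcal/mol. The free energy comes next, and the harmonic treatment yields a barrier in free energy (harmonic, 1 atm) above the reactant at its lowest located minimum at ωB97M-V/def2-TZVP//B3LYP-D3(BJ)/def2-SVP in the gas phase that comes to 9.4 kcal/mol. Going from electronic energy to free energy (harmonic, 1 atm) at B3LYP-D3(BJ)/def2-SVP in the gas phase lowers the barrier, counted from the reactant at its lowest located minimum, by 2.0 kcal/mol. The low modes are then treated separately, and the computed result is a barrier in free energy (low modes after Grimme, 1 atm) above the reactant at its lowest located minimum at ωB97M-V/def2-TZVP//B3LYP-D3(BJ)/def2-SVP in the gas phase that comes to 9.4 kcal/mol. The standard state is the remaining setting, and its change brings a barrier in free energy (harmonic, 1 M) above the reactant at its lowest located minimum at ωB97M-V/def2-TZVP//B3LYP-D3(BJ)/def2-SVP in the gas phase that comes to 9.4 kcal/mol and a barrier in free energy (low modes after Grimme, 1 M) above the reactant at its lowest located minimum at ωB97M-V/def2-TZVP//B3LYP-D3(BJ)/def2-SVP in the gas phase that comes to 9.4 kcal/mol.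

From where is the barrier counted? Every barrier up to here has the zero named above. The minimum at the reactant end of the path is a starting point of its own. The calculation arrives at a barrier in electronic energy above the minimum at the reactant end of the path at ωB97M-V/def2-TZVP//B3LYP-D3(BJ)/def2-SVP in the gas phase that comes to 11.4 kcal/mol.

The step has a -37.6 kcal/mol reaction energy in electronic energy between the minima at the two ends of the path at B3LYP-D3(BJ)/def2-SVP in the gas phase. It also has a -39.0 kcal/mol reaction energy in electronic energy between the minima at the two ends of the path at ωB97M-V/def2-TZVP//B3LYP-D3(BJ)/def2-SVP in the gas phase.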